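`C[C:7]([O:3][C@H:2](C(F)F)[CH:8]=[CH2:4])=[CH2:1]`

Two bonds carry this step: C1-C4 forms and O3-C2 breaks. The starting material is `C[C:7]([O:3][C@H:2](C(F)F)[CH:8]=[CH2:4])=[CH2:1]`, an ether in which O3 links two pieces. On one side of O3 stands C7, which bears a methyl group and the double bond to the methylene end C1. On the other side stands C2, which bears the difluoromethyl group and the vinyl group made of C8 and C4. As C1 bonds to C4, the remaining bonds between the six labelled atoms shift along. C7-O3 rises to a double bond, C2-C8 rises to a double bond, C1-C7 drops to a single bond and C8-C4 drops to a single bond. What comes out is the ketone `C[C:7](=[O:3])[CH2:1][CH2:4]/[CH:8]=[CH:2]/C(F)F`, with the new alkene between C8 and C2 next to the difluoromethyl group.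

At the saddle point the reacting atoms form a ring of six atoms, and the calculation describes its shape as a boat.

How high is the climb to that saddle point, and what does the ketone give back? A word on conventions comes before any energy: the level is B3LYP-D3(BJ)/def2-SVP in the gas phase and the energies are given in electronic energy, unless something else is named; a barrier is counted from the reactant at its lowest located minimum. The optimised structures yield a barrier of 27.3 kcal/mol in electronic energy above the reactant at its lowest located minimum at B3LYP-D3(BJ)/def2-SVP in the gas phase. For the overall change the same structures give a reaction energy of -21.5 kcal/mol in electronic energy between the separate, relaxed molecules of the two sides at B3LYP-D3(BJ)/def2-SVP in the gas phase.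

A barrier in a paper always belongs to some level. What does each of the other levels make of this climb? I take the closest relative by name to begin with: in electronic energy in the gas phase, the change from B3LYP-D3(BJ)/def2-SVP to B3LYP/6-31G(d)//B3LYP-D3(BJ)/def2-SVP moves the barrier, counted from the reactant at its lowest located minimum, by 0.8 kcal/mol, which counts as about the same. Its reaction energy appears as a reaction energy of -23.3 kcal/mol in electronic energy between the separate, relaxed molecules of the two sides at B3LYP/6-31G(d)//B3LYP-D3(BJ)/def2-SVP in the gas phase.

Next come the two levels that share a name and differ in basis set. For the one with the geometry's own basis set, in electronic energy in the gas phase, the change from B3LYP-D3(BJ)/def2-SVP to PBE0-D3(BJ)/def2-SVP//B3LYP-D3(BJ)/def2-SVP raises the barrier, counted from the reactant at its lowest located minimum, by 3.4 kcal/mol. For its partner, in electronic energy in the gas phase, the change from B3LYP-D3(BJ)/def2-SVP to PBE0-D3(BJ)/def2-TZVP//B3LYP-D3(BJ)/def2-SVP raises the barrier, counted from the reactant at its lowest located minimum, by 2.3 kcal/mol.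

Two levels remain. For one of them, in electronic energy in the gas phase, the change from B3LYP-D3(BJ)/def2-SVP to M06-2X/def2-TZVP//B3LYP-D3(BJ)/def2-SVP raises the barrier, counted from the reactant at its lowest located minimum, by 7.6 kcal/mol. For the other, in electronic energy in the gas phase, the change from B3LYP-D3(BJ)/def2-SVP to ωB97M-V/def2-TZVP//B3LYP-D3(BJ)/def2-SVP raises the barrier, counted from the reactant at its lowest located minimum, by 6.6 kcal/mol.

Set side by side for this one saddle point, the barrier in electronic energy above the reactant at its lowest located minimum in the gas phase, always with the saddle point and the minima on both sides as optimised at B3LYP-D3(BJ)/def2-SVP, comes to 27.3 kcal/mol at B3LYP-D3(BJ)/def2-SVP, 28.1 kcal/mol at B3LYP/6-31G(d), 34.9 kcal/mol at M06-2X/def2-TZVP, 30.6 kcal/mol at PBE0-D3(BJ)/def2-SVP, 29.6 kcal/mol at PBE0-D3(BJ)/def2-TZVP and 33.9 kcal/mol at ωB97M-V/def2-TZVP.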